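`Cl[C:6]1=[CH:9]C[CH:7]=[CH:1]1.O=C[C:2](Br)=[CH2:5]`

Let us begin with what stays the same in both reactions. One molecule is `[CH2:5]=[C:2](Br)C=O` in each, with bromine and the aldehyde group on C2 and a methylene end at C5. The other is a ring of five atoms with double bonds C9-C6 and C1-C7 and a methylene carbon between C9 and C7. For the chloro member the whole reaction reads `Cl[C:6]1=[CH:9]C[CH:7]=[CH:1]1.O=C[C:2](Br)=[CH2:5]>>O=C[C@@:2]1(Br)[C@@H:9]2C[C@@H:7]([CH:1]=[C:6]2Cl)[CH2:5]1`. Two bonds form, C9-C2 and C7-C5. C2-C5, C9-C6 and C1-C7 each drop to a single bond, and C6-C1 rises to a double bond. At the transition state the reacting atoms form a ring of six atoms, endo and with the aldehyde carbonyl s-cis to C2-C5, in both members.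

What changes is the group on C6: chloro in `Cl[C:6]1=[CH:9]C[CH:7]=[CH:1]1`, methyl in `C[C:6]1=[CH:9]C[CH:7]=[CH:1]1`. Let us place that group. C6 forms no new bond to the partner, but it stands next to C9, which does, and C9-C6 and C6-C1 are both among the bonds that change. C7 sits on the other side of C1.

Our questions, then. What does exchanging one group for the other do to the barrier? Does anything shift at C9-C2, the new bond next to the group? Does anything shift at C7-C5, across the ring? And where does the step end?

Before any energy, one convention: what follows is electronic energy at ωB97M-V/def2-TZVP on geometries from B3LYP-D3(BJ)/def2-SVP in the gas phase wherever nothing else is named, with each barrier counted from the separated molecules. Now the barrier. In the calculation, from the methyl member to the chloro member the barrier in electronic energy above the separated molecules at ωB97M-V/def2-TZVP//B3LYP-D3(BJ)/def2-SVP in the gas phase goes up by 2.3 kcal/mol, from 10.1 kcal/mol to 12.4 kcal/mol.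

With that on the board, we turn to the two transition states. Charges are IAO charges and bond orders are Wiberg bond orders in the IAO basis, at B3LYP-D3(BJ)/def2-SVP. We take C9-C2 at the group's end of the diene, then C7-C5 at the other end, and ask how far each has come in each member and what charge sits on C9, C7, C2 and C5. The two members are about the same in the share of its change in bond order that C9-C2 has made, the share of its change in bond order that C7-C5 has made, the charge on C9, the charge on C7, the charge on C2 and the charge on C5, all at the transition state.

Where does each saddle point sit on the path? The transition state is early in both members. And inside each member, which of the two new bonds has come further? At the transition state of the chloro member, C7-C5 is further along than C9-C2, and C7-C5 is further along than C9-C2 at the transition state of the methyl member.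

That leaves the end of the step, where C9-C2 and C7-C5 have closed a bicyclic skeleton: `O=C[C@:2]1(Br)[CH2:5][C@@H:7]2[CH:1]=[C:6](Cl)[C@H:9]1C2` from the chloro member, `C[C:6]1=[CH:1][C@H:7]2C[C@@H:9]1[C@@:2](Br)(C=O)[CH2:5]2` from the methyl member. The group now stands on the double bond C6-C1. As computed, the reaction energy in electronic energy between the separate, relaxed molecules of the two sides at ωB97M-V/def2-TZVP//B3LYP-D3(BJ)/def2-SVP in the gas phase for the methyl member, -32.8 kcal/mol, and that for the chloro member, -32.0 kcal/mol, are about the same.

The calculation also holds one other pair of barriers for the board, and we set it beside the first: the barrier in electronic energy above the separated molecules at B3LYP-D3(BJ)/def2-SVP in the gas phase for the methyl member, 2.4 kcal/mol, is lower than that for the chloro member, 5.1 kcal/mol.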